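Start with what is attached to the reacting atoms in `C[C:1](=[CH2:9])[C:7](C=O)=[N+:6]=[N-:3]>>C[C:1]1=[C:7](C=O)[N:6]=[N:3][CH2:9]1`: C7 carries a formyl group, C1 a methyl group, and C9 two hydrogens. As drawn, from left to right, this step is a 1,5-electrocyclisation of a vinyldiazo compound to a 3H-pyrazole. On the left, `[CH2:9]=[C:1](C)[C:7](C=O)=[N+:6]=[N-:3]` is an open chain: C1 is bonded to C7 by a single bond and to C9 by a double bond, and C7 also carries the diazo unit, with the formal plus charge on N6 and the formal minus charge on the terminal N3. On the right, `C[C:1]1=[C:7](C=O)[N:6]=[N:3][CH2:9]1` is a five-membered ring of three carbons and two nitrogens, with no formal charges. New on the product side is C9-N3, which closes the ring. No link between two atoms is gone: C1-C7 rises to a double bond, and C9-C1 and C7-N6 each drop to a single bond. One set of geometries, optimised at B3LYP-D3(BJ)/def2-SVP, serves both levels; by reaction energy is meant the difference between the reactant and the product, each at its lowest located minimum; the energies are electronic, in the gas phase. The reaction energy of this step is -3.3 kcal/mol at B3LYP-D3(BJ)/def2-SVP, -9.9 kcal/mol at ωB97M-V/def2-TZVP: a shift of -6.6 kcal/mol. Within the class, over 99 counted steps, the same change of level shifts the reaction energy by -6.7 kcal/mol in the median, by -8.0 kcal/mol to -5.7 kcal/mol in eight of ten; this step is among those counted and lies inside that span. With a further step of this class in hand, take 6.7 kcal/mol off the value at B3LYP-D3(BJ)/def2-SVP, and the result estimates that step's reaction energy at ωB97M-V/def2-TZVP, with a margin of 1.3 kcal/mol, as far as that span reaches from the median; that margin is on the change of level alone. For this step the rule yields -3.3 kcal/mol less 6.7 kcal/mol, that is -10.0 kcal/mol; the calculation at ωB97M-V/def2-TZVP has -9.9 kcal/mol; the two values lie 0.1 kcal/mol apart, inside the margin; without the median shift the two values lie 6.6 kcal/mol apart.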